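`C[C:4](=O)[C@@:1]1(C2CCCC2)[CH:2]=[CH:6][CH:8]=[CH:5]1`

C1 is the one ring carbon of the cyclopentadiene that carries no hydrogen. It holds the acetyl group through C4 and also a cyclopentyl group. Its ring neighbours are C2 and C5: C2 is double-bonded to C6, and C5 to C8.

The step as drawn is `C[C:4](=O)[C@@:1]1(C2CCCC2)[CH:2]=[CH:6][CH:8]=[CH:5]1>>C[C:4](=O)[C@@H:2]1[C:1](C2CCCC2)=[CH:5][CH:8]=[CH:6]1`. As drawn, from left to right, this step is a [1,5]-sigmatropic shift of an acyl group around a cyclopentadiene ring.

The drawing settles which bonds change. C4-C2 forms and C4-C1 breaks. C1-C5 and C6-C8 each rise to a double bond, while C2-C6 and C8-C5 each drop to a single bond. The cyclopentyl group stays on C1, and C2 keeps its hydrogen.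

How high is the climb to the saddle point, and is that height a single number? Barriers are counted from the reactant at its lowest located minimum; unless something else is named they are given in electronic energy, in the gas phase, at ωB97M-V/def2-TZVP//B3LYP-D3(BJ)/def2-SVP. On that footing the step has a barrier of 22.5 kcal/mol in electronic energy above the reactant at its lowest located minimum at ωB97M-V/def2-TZVP//B3LYP-D3(BJ)/def2-SVP in the gas phase.

What happens once the vibrations enter? With the zero-point term included, the step shows a barrier of 21.5 kcal/mol in electronic energy with zero-point energy above the reactant at its lowest located minimum at ωB97M-V/def2-TZVP//B3LYP-D3(BJ)/def2-SVP in the gas phase. Going from electronic energy to electronic energy with zero-point energy at B3LYP-D3(BJ)/def2-SVP in the gas phase moves the barrier, counted from the reactant at its lowest located minimum, by 0.9 kcal/mol, which counts as about the same.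

What about enthalpy? The enthalpy of activation is the heat content of the saddle point minus that of the reactant, each with its vibrational, rotational and translational energy added to the electronic energy. For this step the calculation has a barrier of 21.5 kcal/mol in enthalpy above the reactant at its lowest located minimum at ωB97M-V/def2-TZVP//B3LYP-D3(BJ)/def2-SVP in the gas phase.

What does free energy give? The harmonic treatment yields a barrier of 21.2 kcal/mol in free energy (harmonic, 1 atm) above the reactant at its lowest located minimum at ωB97M-V/def2-TZVP//B3LYP-D3(BJ)/def2-SVP in the gas phase. Going from electronic energy to free energy (harmonic, 1 atm) at B3LYP-D3(BJ)/def2-SVP in the gas phase lowers the barrier, counted from the reactant at its lowest located minimum, by 1.2 kcal/mol.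

Does the handling of the low modes change that figure? Treated after Grimme, they give a barrier of 21.5 kcal/mol in free energy (low modes after Grimme, 1 atm) above the reactant at its lowest located minimum at ωB97M-V/def2-TZVP//B3LYP-D3(BJ)/def2-SVP in the gas phase. Going from electronic energy to free energy (low modes after Grimme, 1 atm) at B3LYP-D3(BJ)/def2-SVP in the gas phase moves the barrier, counted from the reactant at its lowest located minimum, by 1.0 kcal/mol, which counts as about the same.

And the standard state? Changing it gives a barrier of 21.2 kcal/mol in free energy (harmonic, 1 M) above the reactant at its lowest located minimum at ωB97M-V/def2-TZVP//B3LYP-D3(BJ)/def2-SVP in the gas phase for the harmonic treatment. For the Grimme treatment the step has a barrier of 21.5 kcal/mol in free energy (low modes after Grimme, 1 M) above the reactant at its lowest located minimum at ωB97M-V/def2-TZVP//B3LYP-D3(BJ)/def2-SVP in the gas phase.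

What do other levels of theory make of the same structures? Keeping the structures of the saddle point and of the minima on both sides as B3LYP-D3(BJ)/def2-SVP gave them, the barrier in electronic energy above the reactant at its lowest located minimum in the gas phase is 19.8 kcal/mol at B3LYP-D3(BJ)/def2-SVP, 19.8 kcal/mol at B3LYP-D3(BJ)/6-31G(d), 21.0 kcal/mol at M06-2X/6-311+G(d,p), 18.0 kcal/mol at PBE0-D3(BJ)/def2-TZVP and 22.5 kcal/mol at ωB97M-V/def2-TZVP. Set one at a time against the level of the geometry, going from B3LYP-D3(BJ)/def2-SVP to B3LYP-D3(BJ)/6-31G(d)//B3LYP-D3(BJ)/def2-SVP, in electronic energy in the gas phase, moves the barrier, counted from the reactant at its lowest located minimum, by 0.0 kcal/mol, which counts as about the same. In the same way, going from B3LYP-D3(BJ)/def2-SVP to M06-2X/6-311+G(d,p)//B3LYP-D3(BJ)/def2-SVP, in electronic energy in the gas phase, raises the barrier, counted from the reactant at its lowest located minimum, by 1.2 kcal/mol. For the third pair, going from B3LYP-D3(BJ)/def2-SVP to PBE0-D3(BJ)/def2-TZVP//B3LYP-D3(BJ)/def2-SVP, in electronic energy in the gas phase, lowers the barrier, counted from the reactant at its lowest located minimum, by 1.8 kcal/mol.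

What does a surrounding continuum do to the saddle point? Two solvents, each with two models, answer this. Going from the gas phase to a conductor-like polarizable continuum model of acetonitrile at B3LYP-D3(BJ)/def2-SVP, in electronic energy, moves the barrier, counted from the reactant at its lowest located minimum, by 0.7 kcal/mol, which counts as about the same. Going from the gas phase to the SMD (solvation model based on density) continuum model of acetonitrile at B3LYP-D3(BJ)/def2-SVP, in electronic energy, moves the barrier, counted from the reactant at its lowest located minimum, by 0.4 kcal/mol, which counts as about the same. Going from the gas phase to a conductor-like polarizable continuum model of toluene at B3LYP-D3(BJ)/def2-SVP, in electronic energy, moves the barrier, counted from the reactant at its lowest located minimum, by 0.4 kcal/mol, which counts as about the same. Going from the gas phase to the SMD (solvation model based on density) continuum model of toluene at B3LYP-D3(BJ)/def2-SVP, in electronic energy, moves the barrier, counted from the reactant at its lowest located minimum, by 0.0 kcal/mol, which counts as about the same.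

Where does the step lead? The path shows a -1.8 kcal/mol reaction energy in electronic energy between the minima at the two ends of the path at B3LYP-D3(BJ)/def2-SVP in the gas phase. The path also shows a -1.2 kcal/mol reaction energy in electronic energy between the minima at the two ends of the path at ωB97M-V/def2-TZVP//B3LYP-D3(BJ)/def2-SVP in the gas phase.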